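Both molecules here are ketenes, and they differ in the groups on the carbon next to the carbonyl carbon. One carries a methoxy group and a hydrogen there, the other a methyl group and a chlorine atom. As drawn, the step is `CO[CH:2]=[C:6]=O.C[C:4](Cl)=[C:1]=O>>CO[C@H:2]1[C:6](=O)[C@@:4](C)(Cl)[C:1]1=O`.

In `CO[CH:2]=[C:6]=O`, C2 bears the methoxy oxygen and the hydrogen and is doubly bonded to C6, and C6 carries nothing but its carbonyl oxygen. In `C[C:4](Cl)=[C:1]=O`, C4 bears the methyl group and the chlorine and is doubly bonded to C1, and C1 likewise carries its carbonyl oxygen alone. So each ketene brings one carbon with two substituents and one carbon with none besides oxygen.

The product `CO[C@H:2]1[C:6](=O)[C@@:4](C)(Cl)[C:1]1=O` shows how the two are paired. C2 is now bonded to C1, and C4 to C6, so the substituted carbon of each molecule has joined the carbonyl carbon of the other. Tracing the bonds around gives C2, C6, C4, C1 and back to C2: a ring of four carbons in which substituted and carbonyl positions alternate. C6 and C1 are ketone carbons, each flanked by C2 and C4, and they are not bonded to each other. C2 keeps its hydrogen and methoxy group, and C4 keeps its methyl group and chlorine; both are stereocentres, and the product is drawn with a defined configuration at each.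

Nothing leaves: every atom of the two ketenes stands in the product. Two bonds form and none breaks. C2-C6 drops to a single bond, and C4-C1 drops to a single bond. The carbon-oxygen double bonds at C6 and C1 stay double as drawn. The structures fix which atoms end up joined; the height of the saddle point between the ketenes and that product is what they leave open.

No structure was relaxed in a solvent: each number there rests on single points at the gas-phase geometries and is set against the gas phase; energies are electronic, at B3LYP-D3(BJ)/def2-SVP, the barrier counted from the complex of the two partners; 0.5 kcal/mol or less counts as about the same. The calculation gives a barrier of 10.7 kcal/mol in the gas phase. The conductor-like model lowers the barrier by 2.4 kcal/mol in acetonitrile and lowers it by 1.3 kcal/mol in toluene. SMD lowers the barrier by 2.8 kcal/mol in acetonitrile and lowers it by 1.5 kcal/mol in toluene. The conductor-like model and SMD lie within 0.5 kcal/mol of each other in the barrier, for each solvent. The charges are IAO charges. The labelled atoms are the four ring carbons of the product as drawn: C2-C1 forms, C6-C4 forms, C2-C6 drops to a single bond and C4-C1 drops to a single bond. Signs aside, the labelled atoms bear 0.11 e less charge at the transition state than at the reactant end of the path. Of every 100 steps computed alike whose labelled atoms bear over 0.10 e less charge, signs aside, at the transition state, acetonitrile in the conductor-like model lowers the barrier in 31, leaves it about the same in 37 and raises it in 32: this step is one of the 31 with the lower barrier; in SMD acetonitrile lowers this step's barrier.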